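`CCO[C:3]1=[CH:1][C@H:5](OC)[C:7]1=O>>CCO[C:3](/[CH:1]=[CH:5]/OC)=[C:7]=O`

`CO[C@H:5]1[CH:1]=[C:3](C(=O)N(C)C)[C:7]1=O>>CO/[CH:5]=[CH:1]/[C:3](C(=O)N(C)C)=[C:7]=O`

The two reactions drawn here belong to one class: read from left to right, each is an electrocyclic ring opening of a cyclobutenone to a vinylketene.

A single group separates the two structures: the substituent on C3 is an ethoxy group in the ethoxy member and a dimethylcarbamoyl group in the dimethylcarbamoyl member. Each reactant contains a four-membered carbon ring with one ketone and one carbon-carbon double bond. Around the ring, the atoms run C3, C1, C5 and C7. C7 is the carbonyl carbon, C1 bears a hydrogen and is doubly bonded to C3, and C5 is a stereocentre bearing a hydrogen and a methoxy group. In both reactions, C7-C5 breaks and no new bond joins two previously unbonded atoms. C3-C1 drops to a single bond, C1-C5 rises to a double bond, and C7-C3 rises to a double bond. The changed group stands directly on C3, an atom that gains a bond to C7 and loses one to C1. C3 is also the direct neighbour of C7, one end of the breaking bond. Each product is an open chain in which C3 and C7 form the ketene unit. C3 keeps the changed group and is joined through C1 to C5, which keeps the methoxy group.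

No structure is optimised anew for either level: the geometries are those of B3LYP-D3(BJ)/def2-SVP; all barriers here are electronic energies in the gas phase; a gap is called only where it is larger than 1.0 kcal/mol; for either member a barrier is the height above the reactant at its lowest located minimum.

The ethoxy member's barrier stands at 28.9 kcal/mol and the dimethylcarbamoyl member's at 22.2 kcal/mol at M06-2X/def2-TZVP: the two lie 6.7 kcal/mol apart, and the dimethylcarbamoyl member has the lower barrier.

At ωB97M-V/def2-TZVP the calculation gives 29.6 kcal/mol for the ethoxy member and 23.5 kcal/mol for the dimethylcarbamoyl member; the dimethylcarbamoyl member's is the lower by 6.1 kcal/mol.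

Between M06-2X/def2-TZVP and ωB97M-V/def2-TZVP the two barriers move by +0.7 kcal/mol (the ethoxy member) and +1.3 kcal/mol (the dimethylcarbamoyl member); the gap between the two, counted as the dimethylcarbamoyl member's barrier less the ethoxy member's, changes from -6.7 kcal/mol to -6.1 kcal/mol, by 0.6 kcal/mol.

Over 350 counted pairs, made of 307 reactions of this class, a barrier's move has a median size of 0.8 kcal/mol, a gap's move one of 0.2 kcal/mol, and eight of ten gaps move by no more than 0.4 kcal/mol; counted over the 223 pairs whose gap is called at M06-2X/def2-TZVP: the same order at ωB97M-V/def2-TZVP in 205, the other order in none, too close to call in 18; this pair is among those counted.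

Turning to a further pair of the class, the estimate of the gap at ωB97M-V/def2-TZVP is the gap at M06-2X/def2-TZVP, to within 0.4 kcal/mol in eight cases of ten; a single barrier is another matter: its median move, 0.8 kcal/mol, is at least twice the gap's, 0.2 kcal/mol; what is counted is what the change of level does to a pair's gap, not the error of either level.

With 0.6 kcal/mol, the move of this pair's gap lies beyond the allowance of 0.4 kcal/mol; the order of the two holds, with the dimethylcarbamoyl member the lower at M06-2X/def2-TZVP as at ωB97M-V/def2-TZVP.

How often such an estimate holds was counted on some computed cases of the class; for further cases it may hold less often.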